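The forecaster could see the drawn structures and the bonds that change, and it could see no energy and no length. The reaction before it was this one: `CO[C@](c1c(O)nc2cc(c(-n3ccc(cc3)=O)cc2n1)[N+](=O)[O-])([NH+:7]1CCCC1)[O-:5].[nH:3]1cccc[c:9]1=[O:1]>>c12c(cc(c([N+](=O)[O-])c1)-n1ccc(=O)cc1)nc([C@]([OH:5])([N:7]1CCCC1)OC)c(O)n2.[OH:1][c:9]1[n:3]cccc1`

As drawn, the step is a proton relay by way of 2-pyridone which converts a zwitterionic tetrahedral adduct into the neutral one.

What can be read off the drawing? On the left, one carbon carries both O5 and N7. O5 has a negative formal charge. N7 has a positive one and bears H7. In the pyridone, N3 bears H3 and C9 carries O1 as a double bond. Two bonds form, O5-H3 and H7-O1, and two break, N7-H7 and N3-H3. In the products O5 bears the former H3, O1 bears the former H7, and neither O5 nor N7 has a formal charge. O1-C9 falls to a single bond.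

What might one forecast for the height of the step? The forecaster reasoned that losing the charge separation should pay for the change in the pyridone. It reasoned that the reactants should need little reorganisation. The forecaster concluded that both points should hold the barrier down.

How should the two protons share the work? The forecaster judged O5 to be the strongest base present. It reasoned that H3 should therefore run ahead of H7. N3-H3 should be clearly stretched at the transition state. The forecaster argued that O1 should then pull on H7 with growing force. N7-H7 should be only moderately lengthened there.

Now for the energies. Gas-phase electronic energy is meant, counted from the minimum at the start of the path, unless said otherwise; in that minimum the molecules form one complex. A neural network potential named OrbMol v2 yielded both energies and geometries. For the step as drawn, the calculation arrives at a 0.9 kcal/mol reaction energy, from one end of the path to the other, the products lying together as one complex. The saddle point stands at a barrier of 6.9 kcal/mol. The blind forecast of 3.0 kcal/mol for the barrier ended up 3.9 kcal/mol too low. One initial conformer stands behind the barrier.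

The Wiberg bond orders are those of GFN2-xTB. What does the saddle point look like on that measure? Of the new bonds, the computed structure shows an O5-H3 bond order of 0.39 in the transition state and an H7-O1 bond order of 0.44. Of the bonds that break, it shows an N7-H7 bond order of 0.43 and an N3-H3 bond order of 0.48. The carbon-oxygen bond of the pyridone comes with an O1-C9 bond order of 1.30.

And the lengths of the new bonds? The computed geometry has O5-H3 of length 1.24 Å at the saddle, beside O5-H3 at 1.00 Å at the path's product end. The second new bond shows H7-O1 measuring 1.21 Å at the saddle, beside H7-O1 measuring 1.00 Å at the path's product end.

What of the bonds that break? On the ammonium side the calculation yields an N7-H7 separation of 1.05 Å at the start of the path and N7-H7 measuring 1.29 Å in the transition state. The guess of 1.18 Å for N7-H7 turned out 0.11 Å too short.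

On the pyridone side stand N3-H3 measuring 1.04 Å at the reactant end of the path and N3-H3 measuring 1.24 Å at the saddle. The guess of 1.35 Å for N3-H3 ended up 0.11 Å too long. The potential was trained to match ωB97M-V/def2-TZVPD. To match DFT on similar steps, the energy of the saddle point was lowered by three tenths of a kcal/mol.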